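In this reaction, `C1CC([C:3]#[C:6][CH2:8][O:9][CH:7]=[CH2:5])C1>>C1CC([C:3]([CH2:5][CH:7]=[O:9])=[C:6]=[CH2:8])C1`, C3-C5 forms and C8-O9 breaks. The step drawn here, read from left to right, is a propargyl Claisen-type [3,3]-sigmatropic rearrangement to an allene. The reactant is an ether. Its oxygen, O9, carries two carbons: C7, the inner carbon of a vinyl group whose end is the methylene C5, and C8, a methylene carbon. C8 is attached to C6, and C6 and C3 are joined by a triple bond. C3, the other end of that alkyne, bears a cyclobutyl group, a saturated ring of four carbons attached through its one methine carbon. C5 and C8 each carry two hydrogens, C7 carries one, and C6 and C3 carry none. The new carbon-carbon bond C3-C5 forms between the alkyne carbon that bears the cyclobutyl group and the methylene end of the vinyl group. C8-O9 breaks, leaving O9 bonded to C7 alone. C7-O9 rises to a double bond, and C5-C7 drops to a single bond. C6-C8 rises to a double bond, and C3-C6 drops from a triple to a double bond. At the saddle point the six atoms C3, C6, C8, O9, C7 and C5 form a ring, in that order, with C5 closing back on C3. The cyclobutyl group keeps its four-membered ring and remains on C3. The product holds an allene and an aldehyde in one molecule: C3, C6 and C8 make up the allene, with C8 as its terminal methylene, and C3 bears a new two-carbon arm, C5 and then C7, that ends in the aldehyde at C7. Counted from the reactant at its lowest located minimum; in this class one molecule passes through the saddle point; all at B3LYP-D3(BJ)/def2-SVP in the gas phase, the geometries and harmonic frequencies too. Added here is the change in zero-point energy, the energy that a molecule's vibrations keep even at absolute zero. A correction of -1.8 kcal/mol leads from 27.9 kcal/mol in electronic energy to 26.1 kcal/mol with zero-point energy. 177 reactions counted for the class: a median correction of -1.8 kcal/mol, four in five between -2.0 kcal/mol and -1.1 kcal/mol. Taking 1.8 kcal/mol off the electronic barrier of each of these reactions gave the one with zero-point energy to within 0.7 kcal/mol in at least four cases in five: the margin to keep. For this reaction the median correction gives 26.1 kcal/mol, the computed barrier 26.1 kcal/mol: a gap of 0.0 kcal/mol, inside the margin.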